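`C[C:8]([N+](=O)[O-])=[CH2:4].Fc1cc(F)cc([C:1](=[O:6])[O:2][OH:5])c1>>C[C@:8]1([N+](=O)[O-])[CH2:4][O:5]1.Fc1cc(F)cc([C:1]([OH:6])=[O:2])c1`

`C[C:8]([N+](=O)[O-])=[CH2:4].Fc1c(F)c(F)c([C:1](=[O:6])[O:2][OH:5])c(F)c1F>>C[C@:8]1([N+](=O)[O-])[CH2:4][O:5]1.Fc1c(F)c(F)c([C:1]([OH:6])=[O:2])c(F)c1F`

Each of the two reactions drawn here, read from left to right, is an epoxidation of an alkene by a peracid (the Prilezhaev reaction).

The single change between the two structures is the aryl ring on C1: a 3,5-difluorophenyl group in the 3,5-difluorophenyl member, a pentafluorophenyl group in the pentafluorophenyl member. The 3,5-difluorophenyl group bears two fluorine atoms, both meta to the ring carbon joined to C1; the pentafluorophenyl group bears fluorine on all five remaining ring carbons. The alkene is the same in both members: C8 carries a methyl group and a nitro group and is double-bonded to the methylene carbon C4. The oxidant is a peroxy acid: C1 is double-bonded to O6 and single-bonded to O2, O2 is bonded to O5, and O5 carries H5. In both members, O5 passes to the alkene: C4-O5 and C8-O5 form, while O5-O2 and O5-H5 break, and H5 moves to O6, where H5-O6 forms. C4-C8 drops to a single bond. C1-O6 also drops to a single bond, and O2-C1 rises to a double bond. The changed group is bonded directly to C1, an atom that keeps its three neighbours while two of its bonds change order; O2 stands between C1 and O5, and the aryl ring has no bond to any atom of the alkene. One product, common to both members, is an epoxide: a three-membered ring of two carbons and one oxygen, with the methyl and nitro groups on one ring carbon. The other is the carboxylic acid that bears the aryl group of its member.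

Every barrier below is an electronic energy in the gas phase; one set of geometries, from B3LYP-D3(BJ)/def2-SVP, serves both levels; both members' barriers are counted from the separated molecules; a gap is called only where it is larger than 1.0 kcal/mol.

The 3,5-difluorophenyl member comes to a barrier of 15.6 kcal/mol at B3LYP-D3(BJ)/def2-SVP, the pentafluorophenyl member to one of 14.9 kcal/mol; with 0.7 kcal/mol between the two, the barriers are too close to call.

For the 3,5-difluorophenyl member the barrier at B3LYP-D3(BJ)/def2-TZVP is 17.8 kcal/mol, for the pentafluorophenyl member it is 16.2 kcal/mol; between the two lies a gap of 1.6 kcal/mol, the pentafluorophenyl member being the lower.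

Set against B3LYP-D3(BJ)/def2-SVP, B3LYP-D3(BJ)/def2-TZVP moves the 3,5-difluorophenyl member's barrier by +2.2 kcal/mol and the pentafluorophenyl member's by +1.3 kcal/mol; with its sign, as the pentafluorophenyl member's barrier less the 3,5-difluorophenyl member's, the gap reads -0.7 kcal/mol and then -1.6 kcal/mol: a move of 0.9 kcal/mol.

With 551 pairs of 404 reactions of this class counted, by size, the median move is 1.8 kcal/mol for a barrier and 0.5 kcal/mol for a gap, and eight gaps of ten move by 1.0 kcal/mol or less; of the 390 pairs whose gap is called at B3LYP-D3(BJ)/def2-SVP, the order at B3LYP-D3(BJ)/def2-TZVP is the same in 355, the reverse in none and too close to call in 35; this pair is among those counted.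

Turning to a further pair of the class, the gap at B3LYP-D3(BJ)/def2-TZVP is usually found within 1.0 kcal/mol of the gap at B3LYP-D3(BJ)/def2-SVP; against a gap's 0.5 kcal/mol, a barrier's own median move is 1.8 kcal/mol: twice as much or more; none of these numbers says how accurate either level is.

For this pair the gap's move is 0.9 kcal/mol: within the 1.0 kcal/mol that covers eight cases of ten; at B3LYP-D3(BJ)/def2-SVP the two are too close to call; at B3LYP-D3(BJ)/def2-TZVP the pentafluorophenyl member has the lower barrier.

How often such an estimate holds was counted on some computed cases of the class; for further cases it may hold less often.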